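`COc1ccccc1[C:7]1=[C:8](C(F)(F)F)[CH2:5][N:2]=[N:6][CH2:4]1`

I start with the ring as drawn. It has six members. C7 carries an ortho-methoxyphenyl group, and C8 carries the trifluoromethyl group. C7 and C8 share the ring's carbon-carbon double bond. Each has a methylene neighbour: C4 sits on C7, and C5 sits on C8. These two methylene carbons hold the nitrogens, C4 on N6 and C5 on N2, and N2 and N6 are doubly bonded to each other. The step as drawn is `COc1ccccc1[C:7]1=[C:8](C(F)(F)F)[CH2:5][N:2]=[N:6][CH2:4]1>>COc1ccccc1[C:7]([C:8](C(F)(F)F)=[CH2:5])=[CH2:4].[N:2]#[N:6]`.

As drawn, from left to right, this step is a retro-Diels-Alder loss of dinitrogen from a 3,6-dihydropyridazine to a diene.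

Now I read the changes off the drawing. C5-N2 breaks. C4-N6 breaks. C5-C8 rises to a double bond, and C7-C4 rises to a double bond. C8-C7 drops to a single bond. N6-N2 leaves as the triple bond of dinitrogen. The ring comes apart into two molecules, the diene `C=C(C(=C)C(F)(F)F)c1ccccc1OC` and `N#N`. That gives me three questions. How high is the barrier? How far does that number differ from level to level? What is the reaction energy at each level?

I fix the geometries next. The saddle point and the minima on both sides were optimised at B3LYP-D3(BJ)/def2-SVP, in gas phase. Every other level is a single point on those geometries. Barriers are counted from the reactant at its lowest located minimum; unless something else is named they are given in electronic energy, in the gas phase, at B3LYP-D3(BJ)/def2-SVP. For the geometry's own level, the calculation has an 11.1 kcal/mol barrier in electronic energy above the reactant at its lowest located minimum at B3LYP-D3(BJ)/def2-SVP in the gas phase.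

I take the basis set first. One level changes the basis set alone, and it yields a 10.7 kcal/mol barrier in electronic energy above the reactant at its lowest located minimum at B3LYP-D3(BJ)/6-31G(d)//B3LYP-D3(BJ)/def2-SVP in the gas phase. Next I change the functional and return to the original basis set, which brings a 15.3 kcal/mol barrier in electronic energy above the reactant at its lowest located minimum at PBE0-D3(BJ)/def2-SVP//B3LYP-D3(BJ)/def2-SVP in the gas phase. Two levels remain, and they share a further basis set. The first of them has a 12.6 kcal/mol barrier in electronic energy above the reactant at its lowest located minimum at M06-2X/def2-TZVP//B3LYP-D3(BJ)/def2-SVP in the gas phase. The last one comes to a 15.0 kcal/mol barrier in electronic energy above the reactant at its lowest located minimum at ωB97X-D/def2-TZVP//B3LYP-D3(BJ)/def2-SVP in the gas phase.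

Now I turn to the two ends of the path. The geometry's own level gives a -28.1 kcal/mol reaction energy in electronic energy between the separate, relaxed molecules of the two sides at B3LYP-D3(BJ)/def2-SVP in the gas phase. With the changed basis set I have a -26.8 kcal/mol reaction energy in electronic energy between the separate, relaxed molecules of the two sides at B3LYP-D3(BJ)/6-31G(d)//B3LYP-D3(BJ)/def2-SVP in the gas phase. The next level brings a -20.3 kcal/mol reaction energy in electronic energy between the separate, relaxed molecules of the two sides at PBE0-D3(BJ)/def2-SVP//B3LYP-D3(BJ)/def2-SVP in the gas phase. After it stands a -35.7 kcal/mol reaction energy in electronic energy between the separate, relaxed molecules of the two sides at M06-2X/def2-TZVP//B3LYP-D3(BJ)/def2-SVP in the gas phase. The last level yields a -32.5 kcal/mol reaction energy in electronic energy between the separate, relaxed molecules of the two sides at ωB97X-D/def2-TZVP//B3LYP-D3(BJ)/def2-SVP in the gas phase.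

I go back to the barrier and set each level against the geometry's own, in the same order. The basis set comes first. Going from B3LYP-D3(BJ)/def2-SVP to B3LYP-D3(BJ)/6-31G(d)//B3LYP-D3(BJ)/def2-SVP, in electronic energy in the gas phase, moves the barrier, counted from the reactant at its lowest located minimum, by 0.4 kcal/mol, which counts as about the same. Then I take the changed functional. Going from B3LYP-D3(BJ)/def2-SVP to PBE0-D3(BJ)/def2-SVP//B3LYP-D3(BJ)/def2-SVP, in electronic energy in the gas phase, raises the barrier, counted from the reactant at its lowest located minimum, by 4.2 kcal/mol. Two levels are left. Going from B3LYP-D3(BJ)/def2-SVP to M06-2X/def2-TZVP//B3LYP-D3(BJ)/def2-SVP, in electronic energy in the gas phase, raises the barrier, counted from the reactant at its lowest located minimum, by 1.5 kcal/mol. I close with the last one. Going from B3LYP-D3(BJ)/def2-SVP to ωB97X-D/def2-TZVP//B3LYP-D3(BJ)/def2-SVP, in electronic energy in the gas phase, raises the barrier, counted from the reactant at its lowest located minimum, by 3.9 kcal/mol.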